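`CCC(=O)[C:4]1=[CH:7][O:6][C:3]1(C)C>>CCC(=O)[C:4]([CH:7]=[O:6])=[C:3](C)C`

`CCC[C:4]1=[CH:7][O:6][C:3]1(C)C>>CCC[C:4]([CH:7]=[O:6])=[C:3](C)C`

Each of the two reactions drawn here, read from left to right, is a four-electron ring opening of a 2H-oxete.

One group is all that separates the two structures: the propanoyl member carries a propanoyl group on C4, and the propyl member carries a propyl group there. The propanoyl group is bonded to C4 through its carbonyl carbon, the propyl group through a methylene carbon. Each reactant is a four-membered ring of C3, O6, C7 and C4, so one oxygen and three carbons. C4 and C7 are joined by the ring's double bond, C7 bears one hydrogen, and C3 bears two methyl groups. The bond changes are identical in both reactions. O6-C3 breaks and the ring opens. O6-C7 rises to a double bond, C4-C3 rises to a double bond, and C7-C4 drops to a single bond. The changed group stands on C4, an atom that keeps its three neighbours while two of its bonds change order; C4 is next to C3, which loses O6. Each product is an open-chain aldehyde: C7 and O6 make up the aldehyde group on C4, and C4 is doubly bonded to C3, which still bears its two methyl groups. In the propanoyl member's product C4 also bears the ketone carbonyl of the propanoyl group; in the propyl member's product it bears the propyl chain.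

At 1.0 kcal/mol or less a gap counts as too close to call; no structure is optimised anew for the other kind of energy: geometries and harmonic frequencies are those of B3LYP-D3(BJ)/def2-SVP; the two barriers have the same kind of zero: the reactant at its lowest located minimum; every barrier below is computed at B3LYP-D3(BJ)/def2-SVP in the gas phase; a free energy here means 298.15 K and an ideal gas at 1 atm for every molecule.

The propanoyl member comes to a barrier of 19.7 kcal/mol in electronic energy, the propyl member to one of 25.9 kcal/mol, a gap of 6.2 kcal/mol with the propanoyl member as the lower.

For the propanoyl member the barrier in free energy is 17.6 kcal/mol, for the propyl member it is 23.5 kcal/mol; the gap is 5.9 kcal/mol, and the lower barrier is the propanoyl member's.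

Between electronic energy and free energy the two barriers move by -2.1 kcal/mol (the propanoyl member) and -2.4 kcal/mol (the propyl member); with its sign, as the propyl member's barrier less the propanoyl member's, the gap reads +6.2 kcal/mol and then +5.9 kcal/mol: a move of 0.3 kcal/mol.

For the 368 pairs counted in this class, which 264 reactions make up, a barrier's move has a median size of 1.9 kcal/mol, a gap's move one of 0.4 kcal/mol, and eight of ten gaps move by no more than 1.0 kcal/mol; counted over the 296 pairs whose gap is called in electronic energy: the same order in free energy in 282, the other order in none, too close to call in 14; the count takes in this pair too.

When a further pair of the class is taken up, the gap in electronic energy stands for the gap in free energy, give or take 1.0 kcal/mol in eight cases of ten; a barrier by itself moves by 1.9 kcal/mol in the median, at least twice as far as a gap (0.4 kcal/mol); these numbers are on the change of the kind of energy alone, not on how true the harmonic treatment is.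

For this pair the gap's move is 0.3 kcal/mol: within the 1.0 kcal/mol that covers eight cases of ten; and the order stands: the lower barrier is the propanoyl member's in electronic energy and in free energy.

How often such an estimate holds was counted on some computed cases of the class; for further cases it may hold less often.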